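`[CH2:7]=[S+:1][O-:2].COC(=O)[C:5]#[C:8]c1ccccc1`

The ring in which the bonds change holds five atoms at the saddle point, C7, S1, O2, C5 and C8, in the reaction `[CH2:7]=[S+:1][O-:2].COC(=O)[C:5]#[C:8]c1ccccc1>>COC(=O)[C:5]1=[C:8](c2ccccc2)[CH2:7][S:1][O:2]1`. As drawn, from left to right, this step is a 1,3-dipolar cycloaddition of a sulfine (a thiocarbonyl oxide) to an alkyne.

Start with the sulfine, `[CH2:7]=[S+:1][O-:2]`. It is a chain of three heavy atoms. C7 is a methylene end with two hydrogens, double-bonded to S1. S1 carries the formal plus charge and a single bond to O2. O2 carries the formal minus charge and has no other neighbour. The two formal charges cancel, so the molecule as a whole is neutral.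

Now the alkyne, `COC(=O)[C:5]#[C:8]c1ccccc1`. Its reacting unit is the triple bond C5-C8, and the two carbons differ: C5 bears the methyl ester group, attached through the carbonyl carbon, and C8 bears the phenyl group. Neither alkyne carbon carries a hydrogen.

The drawing pairs the ends in one definite way: the methylene end C7 with the phenyl-bearing C8, and the oxygen end O2 with the ester-bearing C5. Two bonds form, C7-C8 and O2-C5. C7-S1 drops to a single bond. The triple bond C5-C8 is drawn as a double bond on the right of the arrow. S1-O2 is drawn single on both sides.

New in the product is a ring running O2, C5, C8, C7, S1 and back to O2. S1 has lost its formal charge and bears two single bonds, and O2 has lost its formal charge too. The ester group stays on C5 and the phenyl group stays on C8.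

B3LYP-D3(BJ)/def2-SVP, gas phase, for energies, geometries and harmonic frequencies alike; in this class two molecules meet at the saddle point, and both barriers count from the separated molecules. The energy that vibrations keep at absolute zero, the zero-point energy, differs between starting point and saddle point: that difference is added. The barrier goes from 12.6 kcal/mol in electronic energy to 13.6 kcal/mol with zero-point energy: by +1.0 kcal/mol. 615 reactions of the class are counted: their median correction is +1.0 kcal/mol, and four of five run from +0.7 kcal/mol to +1.3 kcal/mol. A margin of 0.3 kcal/mol around the electronic barrier plus 1.0 kcal/mol took in at least four in five of these reactions: keep it for a further reaction. Here: 12.6 kcal/mol plus 1.0 kcal/mol makes 13.6 kcal/mol, against 13.6 kcal/mol computed: 0.0 kcal/mol apart, inside the margin. A basis as small as def2-SVP describes oxidised sulfur poorly. B3LYP-D3(BJ)/def2-SVP puts this step's electronic barrier too low: on the same geometries ωB97M-V/def2-TZVP gives 22.4 kcal/mol.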